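The forecaster could see two structures and the bonds that change, and it could see no computed number. The structures are these: `C[C@:9]1([CH:7]=O)[CH:5]=[CH:4][CH:2]=[C:6]1C(=O)C(F)(F)F>>C[C:9]1=[CH:5][CH:4]=[CH:2][C@@:6]1(C(=O)C(F)(F)F)[CH:7]=O`. What does the drawing settle by itself? The ring has five carbons: C9, C5, C4, C2 and C6. On the left, C9 carries the methyl group and the formyl group, whose carbon is C7, while C6 carries the trifluoroacetyl group. C7-C9 breaks and C7-C6 forms. Around the ring, C9-C5 rises to a double bond, C2-C4 rises to a double bond, C6-C2 drops to a single bond and C4-C5 drops to a single bond. As drawn, from left to right, this step is a [1,5]-sigmatropic shift of an acyl group around a cyclopentadiene ring.

The drawing gives no height and no distance, and a careful reader has to ask for three things: how high the barrier is, how long the two changing bonds are at the saddle point, and where that point lies between the two ends.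

The forecaster reasoned that an acyl group should migrate readily because its carbonyl carbon could accept electron density from the diene in a bridged transition state. The forecaster thought that the electron-poor trifluoroacetyl group on C6 should slightly slow the arrival of C7. The forecaster reasoned that this group would lose its conjugation with the diene once C6 became saturated, so that the step should be endergonic. The transition state should therefore lie toward the product side and be late. The forecaster pictured a tight bridged geometry with C7 closer to C6 than to C9. The forecaster concluded with one figure for the barrier and one length for each of the two bonds.

What has to be established next is whether the calculation has a saddle point between the two sides. The structure found there carries a single imaginary frequency of 388i cm-1, and along the path the bonds change in one stage.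

How long is the bond that breaks, and how stretched is it at that structure? The optimised structures have C7-C9 measuring 1.55 Å at the reactant end of the path and C7-C9 measuring 1.96 Å at the transition state. The forecast of 2.22 Å for C7-C9 was 0.26 Å too long.

And the bond that forms? The computed path has C7-C6 measuring 1.90 Å and C7-C6 measuring 1.55 Å at the product end of the path. The blind forecast of 2.10 Å for C7-C6 at the transition state was 0.20 Å too long.

Now for the cost of reaching this structure, and a convention has to be fixed before any figure can mean anything. Unless something else is named, an energy here is a free energy (low modes after Grimme, 1 M) at ωB97M-V/def2-TZVP on geometries from B3LYP-D3(BJ)/def2-SVP in the gas phase, and a barrier is counted from the reactant at its lowest located minimum. Could the surrounding medium disturb the figure? Going from the gas phase to the SMD (solvation model based on density) continuum model of acetonitrile at B3LYP-D3(BJ)/def2-SVP, in electronic energy, raises the barrier, counted from the reactant at its lowest located minimum, by 1.5 kcal/mol. Going from the gas phase to the SMD (solvation model based on density) continuum model of toluene at B3LYP-D3(BJ)/def2-SVP, in electronic energy, moves the barrier, counted from the reactant at its lowest located minimum, by 0.8 kcal/mol, which counts as about the same. And how much depends on the choice of method? Keeping the structures of the saddle point and of the minima on both sides as B3LYP-D3(BJ)/def2-SVP gave them, the barrier in free energy (low modes after Grimme, 1 M) above the reactant at its lowest located minimum in the gas phase is 15.8 kcal/mol at B3LYP-D3(BJ)/def2-SVP, 16.2 kcal/mol at B3LYP-D3(BJ)/6-31G(d), 14.9 kcal/mol at M06-2X/6-311+G(d,p), 14.6 kcal/mol at M06-2X/def2-TZVP and 16.0 kcal/mol at ωB97M-V/def2-TZVP. The blind forecast of 22.0 kcal/mol for the barrier in free energy (low modes after Grimme, 1 M) above the reactant at its lowest located minimum at ωB97M-V/def2-TZVP//B3LYP-D3(BJ)/def2-SVP in the gas phase was 6.0 kcal/mol too high.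

The last question is where the saddle point lies between its two ends, and lengths alone give no common scale for that. Charges are IAO charges and bond orders are Wiberg bond orders in the IAO basis, at B3LYP-D3(BJ)/def2-SVP. The two bonds at the migrating carbon show C7-C6 with a bond order of 0.42 at the transition state and C7-C9 with a bond order of 0.36. What about the ring? Its bonds that gain order show C9-C5 with a bond order of 1.36 and C2-C4 with a bond order of 1.50, and its bonds that give up order show C6-C2 with a bond order of 1.23 and C4-C5 with a bond order of 1.37. How is the motion at the saddle point shared? Of the stretching of the two forming and breaking bonds in the imaginary mode, C7-C6 makes up 54%. How far has each bond come on the scale from one end to the other? C7-C6 stands at 46% of its change in bond order at the transition state, and C7-C9 stands at 63% of its change in bond order. Across the pair, the two forming and breaking bonds have made 55% of their change in bond order on average. The blind forecast that the transition state would be late does not hold: the saddle point is central.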